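`C[C:5](=O)[N:9](C)O[CH:8]=[O:14]>>C[C:5](=O)[O:14][CH:8]1O[N:9]1C` is the first reaction and `[cH:10]1[cH:1][n:13][cH:3][nH:6]1>>[CH2:1]1[N:13]=[CH:3][NH+:6]=[C-:10]1` is the second reaction. Which barrier is the higher in electronic energy, that of the acetyl shift with ring closure in the formyloxy amide or that of the hydrogen shift from carbon to carbon in imidazole, and how far apart do the two stand in free energy?

Take the amide, `C[C:5](=O)[N:9](C)O[CH:8]=[O:14]`. It is an open chain built around the nitrogen N9. N9 carries three things: an acetyl group, whose carbonyl carbon is C5; a methyl group; and an oxygen atom. That oxygen is in turn bonded to a formyl group, whose carbon is C8 and whose carbonyl oxygen is O14. The molecule holds two carbonyl groups, one on either side of the nitrogen-oxygen link.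

Four bonds are touched. N9-C8 forms, which ties the nitrogen to the formyl carbon across the oxygen that already joins them. A ring of three atoms results: one carbon, one oxygen, one nitrogen. C5-O14 forms and N9-C5 breaks: the acetyl group leaves the nitrogen and lands on what was the carbonyl oxygen of the formyl group. C8-O14 drops to a single bond. At the saddle point the reacting atoms N9, C5, O14 and C8 form a ring of four. The product, `C[C:5](=O)[O:14][CH:8]1O[N:9]1C`, is an oxaziridine. N9 keeps its methyl group, and C8 keeps its one hydrogen and now holds the ring oxygen, N9 and an acetoxy group through O14. New at the end are the small ring and an ester. Gone are the amide link and the formyl carbonyl group. Every hydrogen stays on the carbon where it started.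

Now `[cH:10]1[cH:1][n:13][cH:3][nH:6]1`, which is imidazole, a ring of five atoms with three carbons and two nitrogens. N6 bears a hydrogen and N13 is the bare ring nitrogen. C3 is bonded to both nitrogens. C10 is bonded to N6, C1 is bonded to N13, and C10 and C1 are bonded to each other. H10 starts on C10.

C1-H10 forms and C10-H10 breaks: the hydrogen steps over to the neighbouring ring carbon. At the saddle point three of the six named atoms form a ring, and a bond that changes lies outside it. In the product, `[CH2:1]1[N:13]=[CH:3][NH+:6]=[C-:10]1`, C1 is a methylene carbon with two hydrogens. C10 has lost its hydrogen and is drawn with a negative formal charge. N6 keeps its hydrogen and is drawn with a positive formal charge and a double bond to C10. N13 is drawn with a double bond to C3. The ring of five is still there.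

Read side by side, the drawings have some things in common. Each starts from one small molecule and ends with one molecule of the same atoms, differently joined. In each, a group lets go of one atom and is picked up by another close by: the acetyl group goes from nitrogen to oxygen, the hydrogen goes from one ring carbon to the ring carbon next door. They also differ in several ways. The amide is an open chain that closes a small ring, while imidazole keeps the ring it has. The acetyl shift redraws bonds among carbon, nitrogen and oxygen; the other shift is the move of a hydrogen itself. The oxaziridine is drawn free of formal charges, the imidazole isomer with a plus and a minus on neighbouring atoms. Two carbonyl groups are in play in the chain, and imidazole has none.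

Set side by side by the atoms that take part, in the second reaction a hydrogen is among the atoms whose bonds form or break, in the first reaction none is; both start from one molecule and end as one.

The level is ωB97M-V/def2-TZVP on geometries from B3LYP-D3(BJ)/def2-SVP in the gas phase throughout; each barrier is counted from the minimum at the reactant end of the path. Zero-point and thermal terms come from a frequency calculation at B3LYP-D3(BJ)/def2-SVP, at 298.15 K. The barrier of the first reaction, kind by kind, in kcal/mol: 58.6 (electronic energy), 57.2 (with zero-point energy), 56.6 (enthalpy), 58.2 (free energy, harmonic, 1 atm), 58.0 (free energy, low modes after Grimme, 1 M). From electronic energy to free energy, the second reaction's barrier in kcal/mol reads 61.7 (electronic energy), 58.8 (zero-point energy added), 58.7 (enthalpy), 58.8 (free energy, harmonic, 1 atm), 58.8 (free energy, low modes after Grimme, 1 M). Moving the standard state from 1 atm to 1 M leaves both free-energy barriers as they are: in each reaction one species goes in and one saddle point comes out. What is left of the last step once the standard state is set aside, -0.2 in the first reaction and 0.0 kcal/mol in the second, is the low modes' treatment after Grimme.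

For the hydrogen shift and the acetyl shift, adding zero-point energy moves the second reaction's barrier by -2.9 and the first reaction's by -1.4 kcal/mol: the second reaction's step is the lower by 1.5 kcal/mol. Counted off the drawings, the amide has seven bonds to hydrogen, three on each methyl group and one on the formyl carbon, and imidazole has four. In the computed spectra, above 2,500 cm-1 the first reaction has seven modes in the reactant and seven at the saddle point, the second four and three; in both the first count equals the number of bonds to hydrogen atoms. With C10-H10 the bond that breaks in the second reaction, the modes above 2,500 cm-1 move the first reaction's barrier by +0.1 and the second's by -4.8 kcal/mol: the second reaction's part is the lower by 4.9 kcal/mol; all other modes together move the first's by -1.5 and the second's by +1.9 kcal/mol. Among pairs of reactions set up the same way, the zero-point step is the lower where a hydrogen is among the atoms whose bonds form or break, as in 79 of 100 pairs of this kind. In the second reaction the bond to hydrogen that is being broken has lost its stiff stretch at the saddle point: that motion has become the way over the barrier; half a quantum of a stretch near 3,000 cm-1, some 4 kcal/mol, is no longer there to be paid. Turning to relatives of the acetyl shift, among the 2,894 reactions from one molecule with no hydrogen among the atoms whose bonds form or break, whose changing bonds close a ring of four, the zero-point step has a median of -1.9 and its first and last tenth at -3.3 and -0.8 kcal/mol: the first reaction's, -1.4 kcal/mol, lies between these two tenths. Likewise for imidazole and its travelling hydrogen, the second reaction's zero-point step, -2.9 kcal/mol, lies between the first and the last tenth of the 830 reactions from one molecule, where a hydrogen goes from carbon to carbon: median -3.7, first and last tenth -5.2 and -2.7 kcal/mol. As for the acetyl shift against the hydrogen shift, the second reaction's barrier is the higher by 3.1 kcal/mol in electronic energy; in free energy (low modes after Grimme, 1 M) no more than 1.0 kcal/mol lies between the two.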